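`O=c1o[cH:7][cH:4][cH:8][cH:3]1.c1ccc([CH:6]=[CH2:5])nc1`

Two bonds, C3-C6 and C7-C5, have to be made in `O=c1o[cH:7][cH:4][cH:8][cH:3]1.c1ccc([CH:6]=[CH2:5])nc1>>O=C1O[C@H:7]2[CH:4]=[CH:8][C@@H:3]1[C@H:6](c1ccccn1)[CH2:5]2`, and none has to be broken. As drawn, from left to right, this step is a Diels-Alder reaction of a 2-pyrone with an alkene.

What is the pyrone? `O=c1[cH:3][cH:8][cH:4][cH:7]o1` is a six-membered ring of five carbons and one oxygen. The carbonyl carbon, bearing its exocyclic oxygen, stands between the ring oxygen and C3, and the ring oxygen is also bonded to C7. The remaining ring atoms run C3, C8, C4, C7, each carbon with one hydrogen, and the ring is drawn with double bonds at C3-C8 and C4-C7 and a single bond at C8-C4.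

What is the alkene? `[CH2:5]=[CH:6]c1ccccn1` has its double bond at C6-C5. C6 carries one hydrogen and a pyridine ring, attached through the ring carbon next to the nitrogen. C5 is a methylene end with two hydrogens.

Which end goes to which atom of the pyrone? C6, with its pyridine ring, is bonded to C3, beside the carbonyl carbon. The methylene end C5 is bonded to C7, beside the ring oxygen.

What happens to the other bonds? C3-C8 drops to a single bond, C4-C7 drops to a single bond and C6-C5 drops to a single bond, while C8-C4 rises to a double bond.

What is new in the product? `O=C1O[C@H:7]2[CH:4]=[CH:8][C@@H:3]1[C@H:6](c1ccccn1)[CH2:5]2` has a new six-membered carbon ring, and the ester link spans it between C3 and C7, which are now bridgehead carbons with one hydrogen each. C3, C6 and C7 are drawn as stereocentres, and C5 is a methylene between C6 and C7.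

B3LYP-D3(BJ)/def2-SVP for energies, geometries and harmonic frequencies alike, ideal gases at 298.15 K and 1 atm each; in this class two molecules meet at the saddle point, and barriers count from the separated molecules. A free energy of activation holds more than the electronic barrier: the changes in zero-point energy and thermal enthalpy, and the entropy change times minus the temperature. The electronic barrier of this step, 12.1 kcal/mol, becomes 26.7 kcal/mol in free energy: the correction amounts to +14.6 kcal/mol. Taken alone the entropy term amounts to +13.8 kcal/mol; joining two freely moving molecules into one unit at the saddle point trades translation and rotation for vibration. 180 steps counted for the class: a median correction of +15.5 kcal/mol, four in five between +14.8 kcal/mol and +16.3 kcal/mol; this step's correction lies under that range. On a further step of the class add 15.5 kcal/mol to the electronic barrier and keep a margin of 0.8 kcal/mol: that held in at least four of five counted steps. On this step the rule predicts 27.6 kcal/mol, the calculation finds 26.7 kcal/mol, 0.9 kcal/mol away, outside the margin.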